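`C=[C:6]=[CH2:1].CO[N:8]([C:5](=O)O)[CH3:9]`

Six atoms, one ring: that is where I start. At the transition state the reacting atoms form a ring of six atoms, and they are C1, C6, C5, N8, C9 and H9. I walk round it: C1 to C6, C6 to C5, C5 to N8, N8 to C9, C9 to H9, H9 back to C1.

The reaction as drawn is `C=[C:6]=[CH2:1].CO[N:8]([C:5](=O)O)[CH3:9]>>C=[C:6]([C:5](=O)O)[CH3:1].CO[N:8]=[CH2:9]`.

Now I read the partners. `C=[C:6]=[CH2:1]` is a chain of three carbons with two double bonds. C6 is its central carbon and C1 is one of its ends. `CO[N:8]([CH3:9])[C:5](=O)O` has N8 at its centre. N8 bears a methoxy group, the carboxyl carbon C5 and the methyl carbon C9, and H9 is one of the hydrogens on C9.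

Next I count what must change. C1-H9 forms. C5-C6 forms. C9-H9 breaks. N8-C5 breaks. C9-N8 rises to a double bond. C1-C6 drops to a single bond. So H9 passes from C9 to C1, and the carboxyl carbon C5 passes from N8 to C6. Two molecules come out: `C=[C:6]([CH3:1])[C:5](=O)O`, with a methyl group made from C1 and the acid group on C6, and `[CH2:9]=[N:8]OC`, with its double bond between N8 and C9.

I have three questions. How high is the climb? Where on the path does the transition state lie? Do the bonds change together or one after the other?

I fix my terms. What follows is electronic energy at B3LYP-D3(BJ)/def2-SVP in the gas phase wherever nothing else is named, with each barrier counted from the complex of the two partners. Also, by bond order is meant the Wiberg bond order in the IAO basis.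

Now I go along the path from the reactant end. I watch four bonds: C1-H9 and C5-C6 on the forming side, C9-H9 and N8-C5 on the breaking side. Here is where these atoms stand at my opening point: 3% into the stretch of the path in which the bonds change, the electronic energy at B3LYP-D3(BJ)/def2-SVP in the gas phase stands at 31.6 kcal/mol above the complex of the two partners; C1-H9 is 1.77 Å long (bond order 0.09), C5-C6 is 2.38 Å long (0.07), C9-H9 is 1.10 Å long (0.86), N8-C5 is 1.40 Å long (1.07).

I move on to the top of the climb. Where is it? The transition state comes at 27% of the stretch of the path in which the bonds change, and judged by how far the bond changes have come, the transition state is central. How high is it? The calculation gives a barrier in electronic energy above the complex of the two partners at B3LYP-D3(BJ)/def2-SVP in the gas phase that comes to 56.6 kcal/mol. Right beside it I set a barrier in electronic energy above the complex of the two partners at ωB97M-V/def2-TZVP//B3LYP-D3(BJ)/def2-SVP in the gas phase that comes to 63.9 kcal/mol.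

I look at the same four bonds at the top. 27% into the stretch of the path in which the bonds change, the electronic energy at B3LYP-D3(BJ)/def2-SVP in the gas phase stands at 56.6 kcal/mol above the complex of the two partners; C1-H9 is 1.23 Å long (bond order 0.65), C5-C6 is 2.15 Å long (0.31), C9-H9 is 1.55 Å long (0.29), N8-C5 is 1.47 Å long (0.89). At 27% of that stretch the path is not yet at its end: the energy there lies 72.1 kcal/mol above the minimum at the product end of the path. The whole step carries a -15.5 kcal/mol reaction energy in electronic energy between the minima at the two ends of the path at B3LYP-D3(BJ)/def2-SVP in the gas phase.

Which bonds have come how far at the transition state? C1-H9 and C9-H9 are about equally far along at the transition state. At the transition state, C5-C6 is less advanced than C1-H9, and at the transition state, N8-C5 is less advanced than C5-C6.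

How many stages does the path have? The path has a single stage.

I take the four bonds one at a time now. C1-H9 reaches half of its change at 22% of the stretch of the path in which the bonds change, and C9-H9 reaches half of its change at 22% of that stretch. C5-C6 reaches half of its change at 39% of that stretch, and N8-C5 reaches half of its change at 61% of that stretch.

That leaves my question on the sequence. Along the path C1-H9 changes before N8-C5, and along the path C9-H9 changes before N8-C5. Along the path N8-C5 lags behind C5-C6.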